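What happens, bond by bond, when this azide meets this alkene?

Let us begin with the drawing itself, left side to right side: `Fc1c(F)c(F)c([N:8]=[N+:1]=[N-:9])c(F)c1F.C/[CH:3]=[CH:2]/[N+](=O)[O-]>>C[C@@H:3]1[N:9]=[N:1][N:8](c2c(F)c(F)c(F)c(F)c2F)[C@H:2]1[N+](=O)[O-]`. Partner A is `[N-:9]=[N+:1]=[N:8]c1c(F)c(F)c(F)c(F)c1F`, which bears N1, N8 and N9, and partner B is `C/[CH:3]=[CH:2]/[N+](=O)[O-]`, which bears C2 and C3. Now look at what sits on the reacting atoms. N8 carries the pentafluorophenyl ring, N9 is the terminal nitrogen with the formal negative charge, and N1 stands between them with the formal positive charge. On partner B, C2 carries the nitro group and C3 carries the methyl group, and each of these two carbons also keeps one hydrogen.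

Compare the two sides of the drawing next. N8-C2 forms and N9-C3 forms, so a ring of five atoms closes: C2, C3, N9, N1 and N8 in turn. C2-C3 drops to a single bond, and N8-N1 drops to a single bond. The pentafluorophenyl ring, the nitro group and the methyl group stay as they are, now attached to the new ring.

As drawn, from left to right, this step is a 1,3-dipolar cycloaddition of an azide to an alkene.

That leaves questions the drawing alone cannot answer. Do the two new bonds grow at one pace, or does one of them run ahead? Is there an intermediate on the way? Where between the two ends does the highest point lie? And what does each partner pay to reach it?

Take the geometry of the transition state. The optimised structure has the reacting atoms in a ring of five atoms, with lengths of 2.15 Å for N8-C2 and 1.99 Å for N9-C3 at the transition state. For comparison, the path ends with N8-C2 measuring 1.42 Å at the product end of the path and N9-C3 measuring 1.48 Å.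

Bond orders put the progress of each bond in figures. By bond order is meant the Wiberg bond order in the IAO basis, by charge the IAO charge, at B3LYP-D3(BJ)/def2-SVP. The two new bonds show N8-C2 with a bond order of 0.31 at the transition state and N9-C3 with a bond order of 0.45. Set on the scale from reactant to product, N8-C2 has made 30% of its change in bond order, and N9-C3 has made 45% of its change in bond order. At the transition state, N9-C3 is further along than N8-C2, with a synchronicity of 0.80 at the transition state. Of the bonds already present, the structure has C2-C3 with a bond order of 1.41 at the transition state and N8-N1 with a bond order of 1.36.

And the intermediate? The path has a single stage. As for the position of this point, on average the two forming bonds stand at 38% of their change in bond order at the transition state, and the saddle point is early.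

Now the height of the climb. The setting, unless another is named: electronic energy, ωB97M-V/def2-TZVP//B3LYP-D3(BJ)/def2-SVP, the gas phase, with a barrier measured from the complex of the two partners. On that footing the step has a barrier that comes to 24.0 kcal/mol in electronic energy above the complex of the two partners at ωB97M-V/def2-TZVP//B3LYP-D3(BJ)/def2-SVP in the gas phase.

What does it take to bend each partner into shape? The electronic distortion energy of partner B at B3LYP-D3(BJ)/def2-SVP in the gas phase, 9.8 kcal/mol, is smaller than that of partner A, 24.5 kcal/mol. Counted from the separated molecules, the 24.5 kcal/mol of electronic energy to distort partner A, the 9.8 kcal/mol of electronic energy to distort partner B and the electronic interaction energy of -23.8 kcal/mol between them add up to the barrier of 10.5 kcal/mol in electronic energy above the separated molecules at B3LYP-D3(BJ)/def2-SVP in the gas phase.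

Where does the step finish? It ends with a reaction energy of -24.5 kcal/mol in electronic energy between the minima at the two ends of the path at ωB97M-V/def2-TZVP//B3LYP-D3(BJ)/def2-SVP in the gas phase.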